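On seeing the structures, the forecaster thought of a single cyclic shift in which six electrons would travel round a ring of the reacting atoms. The forecaster reasoned that this electron count should suit a thermal process. It reasoned further that the geometry would be awkward, since the migrating hydrogen would have to pass between two carbons that are direct neighbours. The forecaster pictured a tight three-centre corner of carbon, hydrogen and carbon, and it thought that the other ring atoms could do nothing to ease that corner. The barrier was therefore expected to be very high. For the hydrogen transfer, the forecaster assumed that two carbons of like character should share the hydrogen almost evenly, so that the new bond to hydrogen would still be stretched at the saddle point. The new carbon-nitrogen contact was expected to stay long, since the forecaster judged the nitroso nitrogen to be a soft and delocalised partner for the alkene carbon. Weighing an expected release of energy against the expected height of the barrier, the forecaster concluded that the transition state should lie in the middle of the path.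

The drawn structures fix the bookkeeping. To name the molecules, partner A is `[CH2:3]=[CH:1][CH3:6]`, which bears C1, C3, H6 and C6, and partner B is `N[O:8][N:2]=O`, which bears N2 and O8. The labelled reaction is `[CH3:6][CH:1]=[CH2:3].N[O:8][N:2]=O>>N[O:8][CH2:6][CH2:1][CH2:3][N:2]=O`. Three bonds form, namely C1-H6, C6-O8 and C3-N2. Two bonds break, namely C6-H6 and O8-N2. The alkene bond C3-C1 drops to a single bond. The product `N[O:8][CH2:6][CH2:1][CH2:3][N:2]=O` is an open chain in which the aminooxy group stands on C6 and the nitroso group on C3. At the transition state the reacting atoms form a ring of six atoms, and the path runs in one stage.

The geometry of the saddle point comes next, beginning with the hydrogen on its way from C6 to C1. The optimised structure has C6-H6 measuring 1.42 Å at the transition state and C1-H6 measuring 1.34 Å. The forecast of 1.40 Å for C1-H6 is 0.06 Å longer than the calculated value and counts as a hit. For the hydrogen's two bonds, along the path C6-H6 and C1-H6 change together. The contact between the alkene terminus and the nitroso nitrogen appears as C3-N2 measuring 2.09 Å at the transition state. On this second distance, the forecast of 2.05 Å for C3-N2 is 0.04 Å shorter than the calculated value and counts as a hit. The remaining two ring edges that form or break are C6-O8 measuring 2.11 Å and O8-N2 measuring 1.96 Å.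

How far has each bond come? A convention is needed here: by bond order is meant the Wiberg bond order in the IAO basis, by charge the IAO charge, at B3LYP-D3(BJ)/def2-SVP. Among the forming bonds, C1-H6 has made 48% of its change in bond order at the transition state, C3-N2 has made 48% of its change in bond order and C6-O8 has made 27% of its change in bond order. Among the breaking bonds, C6-H6 has made 58% of its change in bond order and O8-N2 has made 57% of its change in bond order. Over the whole set, the several forming and breaking bonds have made 48% of their change in bond order on average, and the calculation assigns a synchronicity of 0.89 at the transition state. As to the place of the saddle point on the path, the blind forecast that the transition state would be central holds: the saddle point is central.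

The electrons also move between the molecules: partner A has given up 0.31 e of charge at the transition state.

The energy is the last question, and its convention is stated once: what follows is electronic energy at M06-2X/def2-TZVP on geometries from B3LYP-D3(BJ)/def2-SVP in the gas phase wherever nothing else is named, with each barrier counted from the separated molecules. At the level of the geometry the height can be split into parts: the 73.0 kcal/mol of electronic energy to distort partner A, the 14.8 kcal/mol of electronic energy to distort partner B and the electronic interaction energy of -20.4 kcal/mol between them add up to the barrier of 67.4 kcal/mol in electronic energy above the separated molecules at B3LYP-D3(BJ)/def2-SVP in the gas phase. A second functional on the same geometries yields an 82.7 kcal/mol barrier in electronic energy above the separated molecules at ωB97M-V/def2-TZVP//B3LYP-D3(BJ)/def2-SVP in the gas phase. The reference value of this text is an 82.8 kcal/mol barrier in electronic energy above the separated molecules at M06-2X/def2-TZVP//B3LYP-D3(BJ)/def2-SVP in the gas phase. The blind forecast of 52.0 kcal/mol for the barrier in electronic energy above the separated molecules at M06-2X/def2-TZVP//B3LYP-D3(BJ)/def2-SVP in the gas phase lies 30.8 kcal/mol under the calculated value.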